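I start with what the forecaster could see. It had the two drawn structures, the list of bonds that change, the level and the medium. It had no energy, no length and no bond order from the calculation.

I look at the same drawings. The reactant is `[H]/N=[C:6](/[C:8](C)=[N:2]/C)[N:3](N)N`. The product is `C[N:2]([C:8](C)=[C:6]=N)[N:3](N)N`. N3 carries two amino groups and sits on C6. C6 also bears the imine nitrogen with its hydrogen, and it is joined to C8. C8 bears a methyl group and is doubly bonded to N2, which carries a methyl group of its own. In the product N3 sits on N2. So N3-C6 breaks and N3-N2 forms. I note the frame too. C6-C8 rises to a double bond. C8-N2 drops to a single bond. The reacting atoms C6, C8, N2 and N3 form a ring of four atoms at the transition state.

Now the reasoning from the structures alone. The forecaster pictured N3 bridging the two ends of that small ring and expected such a shift to be costly. It reasoned that N2 would give the incoming nitrogen poor electrostatic encouragement. The forecaster argued that the new bond between two nitrogens should be weaker than the bond to carbon that is given up. It thought that the relaxation of the imine end into a cumulated unit could offset part of the cost, but that is probably mistaken, since turning a conjugated imine into a ketenimine normally costs energy. From the weaker new bond the forecaster inferred a saddle point that should look like the product. It expected the new bond to be advanced there and the old bond to be considerably stretched, with the forming bond the shorter of the two. It called the position late.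

I turn to the optimised saddle point, geometry before energy. I take the forming bond. The computed structure has N3-N2 at 1.84 Å at the transition state, and the same bond ends as N3-N2 at 1.42 Å at the product end of the path. The blind forecast of 1.80 Å for N3-N2 at the transition state came out 0.04 Å too short, which counts as a hit.

Next the breaking bond. It starts as N3-C6 at 1.44 Å at the reactant end of the path. At the saddle point I find N3-C6 at 1.59 Å at the transition state. For this length, the forecast of 1.98 Å for N3-C6 came out 0.39 Å too long.

How far along is each bond? I need a convention: the bond orders are of Wiberg's kind, in the IAO basis and the charges are IAO charges, at B3LYP-D3(BJ)/def2-SVP. By that count N3-N2 has covered 59% of the way to its product bond order at the transition state. In turn N3-C6 has covered 25% of the way to its product bond order. Across the pair, the two forming and breaking bonds have made 42% of their change in bond order on average. On where the saddle point lies: the blind forecast that the transition state would be late does not hold: the saddle point is central.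

What remains is the height. I fix the terms once: what follows is electronic energy at ωB97M-V/def2-TZVP on geometries from B3LYP-D3(BJ)/def2-SVP in the gas phase wherever nothing else is named, with each barrier counted from the minimum at the reactant end of the path. The climb from the reactant comes out as a barrier of 77.7 kcal/mol in electronic energy above the minimum at the reactant end of the path at ωB97M-V/def2-TZVP//B3LYP-D3(BJ)/def2-SVP in the gas phase. The blind forecast of 46.0 kcal/mol for the barrier in electronic energy above the minimum at the reactant end of the path at ωB97M-V/def2-TZVP//B3LYP-D3(BJ)/def2-SVP in the gas phase came out 31.7 kcal/mol too low.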